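`[C-:8]#[O+:5].C/N=[CH:6]\[N:4](C)O`

Which bonds have to be made and which broken among C8, C6 and N4 in `[C-:8]#[O+:5].C/N=[CH:6]\[N:4](C)O>>C/N=[CH:6]\[C:8](=[O:5])[N:4](C)O`? The class of this step gathers steps that start from two molecules, drawn from a public data set and recomputed alike, in each of which, as here, a carbon-carbon bond forms, a carbon-nitrogen bond forms, a carbon-nitrogen bond breaks and a carbon-oxygen triple bond becomes a double bond. In the steps of one class the same bonds change and the same ones share an atom; the members have at most 10 non-hydrogen atoms.

Now put labels on that, beginning with the two molecules. What is the one on the left? It is carbon monoxide: C8 is joined to O5 by a triple bond and bears nothing else, with the formal negative charge on C8 and the formal positive charge on O5. And the one on the right? It is a formamidine. Its carbon C6 carries one hydrogen, a double bond to a nitrogen with a methyl group, and a single bond to N4. N4 carries a methyl group and a hydroxyl group as well. Which bonds change, then? C8-C6 forms. N4-C8 forms. N4-C6 breaks. C8-O5 drops to a double bond. What do you get? A hydroxamic acid, in which C8 is a neutral carbonyl carbon bearing O5, C6 and N4. C6 now bears C8 in place of N4, and N4 bears C8 in place of C6.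

Electronic energies in the gas phase, barriers from the separated molecules; both levels on geometries from B3LYP-D3(BJ)/def2-SVP. This step's barrier is 53.8 kcal/mol at B3LYP/def2-SVP and 49.8 kcal/mol at B3LYP-D3(BJ)/def2-SVP: it moves by -4.0 kcal/mol. Eight of ten of the 68 steps of its class computed alike show a move between -4.0 kcal/mol and -2.9 kcal/mol, with a median of -3.4 kcal/mol: this step lies at the lower edge of that span. For a next step computed alike expect the barrier at B3LYP-D3(BJ)/def2-SVP within 0.6 kcal/mol of its barrier at B3LYP/def2-SVP plus the class's median: eight of ten or more of the counted steps lay inside. Two distances for this step: 4.0 kcal/mol between its barriers at B3LYP/def2-SVP and at B3LYP-D3(BJ)/def2-SVP as they stand, 0.6 kcal/mol once the median is added (50.4 kcal/mol): the latter is within the allowance. This step is itself among the 68 steps counted.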